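What has to be made and broken in `o1[cH:1][cH:2][cH:8][cH:9]1.COC(=O)[C:6](F)=[CH2:7]>>COC(=O)[C@:6]1(F)[C@H:9]2O[C@H:1]([CH:2]=[CH:8]2)[CH2:7]1`, and what sits at the reacting atoms? As drawn, from left to right, this step is a Diels-Alder reaction. The bond C1-C7 forms, and the bond C9-C6 forms. No pair of atoms joined on the left comes apart on the right. C7-C6 drops to a single bond, C1-C2 drops to a single bond, and C8-C9 drops to a single bond, while C2-C8 rises to a double bond. The left side holds two molecules. Furan, `[cH:8]1[cH:2][cH:1]o[cH:9]1`, is a ring of five atoms: one oxygen and the carbons C1, C2, C8 and C9. Its partner, `[CH2:7]=[C:6](F)C(=O)OC`, is the methyl ester of an acrylic acid with fluorine on C6, and its methylene end is C7. The right side is one molecule, `COC(=O)[C@@:6]1(F)[CH2:7][C@H:1]2[CH:2]=[CH:8][C@@H:9]1O2`: a six-membered carbon ring of C1, C2, C8, C9, C6 and C7, with the oxygen as a bridge between C1 and C9. Fluorine and the methoxycarbonyl group sit at C6. C7 carries two hydrogens, and C1 and C9 carry one hydrogen each. C1, C9 and C6 are drawn as stereocentres in the product. Reaction energies are differences between the separate, relaxed molecules of the two sides; both levels are run on one set of geometries, from B3LYP-D3(BJ)/def2-SVP; all energies are electronic energies in the gas phase. At B3LYP-D3(BJ)/def2-SVP this step's reaction energy is -8.2 kcal/mol; at B3LYP-D3(BJ)/def2-TZVP it is -4.0 kcal/mol: a shift of +4.2 kcal/mol. For this class (4,069 counted steps), shifts run from +5.0 kcal/mol to +8.9 kcal/mol in eight cases of ten, with a median of +7.6 kcal/mol; this step is among those counted and lies under that span. For a further step of this class, add 7.6 kcal/mol to the value at B3LYP-D3(BJ)/def2-SVP, and the result estimates that step's reaction energy at B3LYP-D3(BJ)/def2-TZVP, give or take 2.6 kcal/mol, that span's farthest reach from its median; the margin tells how well the one level can stand in for the other in this class, not how accurate either is. This step by the rule: -8.2 kcal/mol plus 7.6 kcal/mol comes to -0.6 kcal/mol; at B3LYP-D3(BJ)/def2-TZVP the calculation gives -4.0 kcal/mol; the difference, 3.4 kcal/mol, is outside the margin. On the same geometries the more reliable ωB97M-V/def2-TZVP gives this step a reaction energy of -13.6 kcal/mol.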